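Notes to self on the fluoroacrolein plus cyclopropene step. What the forecaster could see: the two drawn molecules, the product, the list of bonds that change, and the level and medium that were asked about. What it could not see: any number from the calculation, be it an energy, a length or a bond order.

The whole reaction with labels is `F[C:5](=[CH2:9])[CH:7]=[O:4].C1[CH:8]=[CH:6]1>>F[C:5]1=[CH:7][O:4][C@H:6]2C[C@H:8]2[CH2:9]1`. To fix the names, partner A is `[CH2:9]=[C:5](F)[CH:7]=[O:4]`, which bears O4, C5, C7 and C9, and partner B is `[CH:6]1=[CH:8]C1`, which bears C6 and C8. From the drawings alone: C9-C8 forms and O4-C6 forms, and these two new bonds close a six-membered ring that contains the oxygen. The three-membered ring of partner B stays intact and ends up fused to the new ring. The reacting atoms form a ring of six atoms at the saddle point, and the path looked at is the endo one.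

Now the forecaster's reasoning, kept short. The forecaster reasoned that the double bond of the three-membered ring should react very readily with the other molecule. It thought that the fluorine and the aldehyde oxygen would make that four-atom unit a good match for it. The electronic part of the barrier was therefore expected to be small, and the forecaster assumed that the cost of bringing two molecules together would make up the main part of the free energy. On the geometry, the forecaster argued that the carbon-carbon bond at the methylene end should be the more developed of the two. It reasoned that the accepting orbital should have its larger weight at that end. The carbon-oxygen contact was expected to stay clearly longer at the saddle point. The forecaster concluded that a reactive partner and a release of free energy should put the saddle point early, with both new bonds still long.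

On to the computed geometry, bond by bond. For the carbon-carbon contact the optimised saddle point has a C9-C8 distance of 2.14 Å at the transition state. The forecast of 2.20 Å for C9-C8 is 0.06 Å longer than the calculated value and counts as a hit. The carbon-oxygen contact comes out as an O4-C6 distance of 2.26 Å. On this second length, the forecast of 2.50 Å for O4-C6 is 0.24 Å longer than the calculated value. For reference, the finished ring has a C9-C8 distance of 1.52 Å at the product end of the path and an O4-C6 distance of 1.40 Å.

How far have the bonds come? A definition before anything else: by bond order is meant the Wiberg bond order in the IAO basis, by charge the IAO charge, at B3LYP-D3(BJ)/def2-SVP. In those terms C9-C8 has made 36% of its change in bond order at the transition state, and O4-C6 has made 22% of its change in bond order. As a single figure for my own memory, on average the two forming bonds stand at 29% of their change in bond order. Where the saddle point lies on the path: the blind forecast that the transition state would be early holds: the saddle point is early. Also worth noting that the path runs in one stage.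

A look at electron flow between the two molecules: partner A has taken up 0.13 e of charge at the transition state.

Energies come next, and the convention needs stating once: what follows is free energy (harmonic, 1 M) at ωB97M-V/def2-TZVP on geometries from B3LYP-D3(BJ)/def2-SVP in the gas phase wherever nothing else is named, with each barrier counted from the separated molecules. Splitting the electronic barrier into parts, the calculation finds 10.7 kcal/mol of electronic energy to distort partner A into its transition-state shape at B3LYP-D3(BJ)/def2-SVP in the gas phase. The other molecule needs 7.9 kcal/mol of electronic energy to distort partner B into its transition-state shape at B3LYP-D3(BJ)/def2-SVP in the gas phase. Against these stands an electronic interaction energy of -12.3 kcal/mol between the two distorted partners at the transition state at B3LYP-D3(BJ)/def2-SVP in the gas phase. The overall change from reactants to product is a reaction energy of -37.2 kcal/mol in free energy (harmonic, 1 M) between the separate, relaxed molecules of the two sides at ωB97M-V/def2-TZVP//B3LYP-D3(BJ)/def2-SVP in the gas phase. The number to remember for the climb itself is a barrier in free energy (harmonic, 1 M) above the separated molecules at ωB97M-V/def2-TZVP//B3LYP-D3(BJ)/def2-SVP in the gas phase that comes to 25.1 kcal/mol. The blind forecast of 17.0 kcal/mol for the barrier in free energy (harmonic, 1 M) above the separated molecules at ωB97M-V/def2-TZVP//B3LYP-D3(BJ)/def2-SVP in the gas phase lies 8.1 kcal/mol under the calculated value.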